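How high is the barrier of this step, when one saddle point can be quoted as several numbers?

Start with the drawing: `CS(=O)(=O)[C:2]([CH:1]=[CH2:4])=[CH2:5].FC(F)[CH:7]=[O:6]>>CS(=O)(=O)[C:2]1=[CH:1][CH2:4][C@H:7](C(F)F)[O:6][CH2:5]1`. C2 bears the methylsulfonyl group and is bonded to C1 and C5. C4 and C5 are the methylene ends of the diene. C7 is the aldehyde carbon and bears the difluoromethyl group, and O6 is its oxygen. The bonds that must form are C4-C7 and C5-O6, and they close a six-membered ring. C1-C2 rises to a double bond. C4-C1 drops to a single bond, C2-C5 drops to a single bond and C7-O6 drops to a single bond.

As drawn, from left to right, this step is a hetero-Diels-Alder reaction of a diene with a heterodienophile.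

From these structures one would expect a poor electronic pairing. The forecaster reasoned that the methylsulfonyl group would draw electron density from the diene. It thought the difluoromethyl group would leave the aldehyde poor in electrons too. The forecaster concluded that the orbital gap should stay wide. It expected a barrier well above that of a better matched all-carbon pair. A twist of the diene into its reactive shape should add to that. For the overall energy, the forecaster reasoned that two pi bonds would be traded for two sigma bonds and a conjugated vinyl sulfone. It expected the strong carbonyl pi bond to keep the energy release moderate.

Now the calculation. The level is ωB97M-V/def2-TZVP//B3LYP-D3(BJ)/def2-SVP in the gas phase, the energies are given in electronic energy and a barrier is counted from the separated molecules, unless something else is named. For this saddle point the calculation finds a barrier that comes to 15.8 kcal/mol above the separated molecules, in electronic energy at ωB97M-V/def2-TZVP//B3LYP-D3(BJ)/def2-SVP in the gas phase. The blind forecast of 27.0 kcal/mol for the barrier in electronic energy above the separated molecules at ωB97M-V/def2-TZVP//B3LYP-D3(BJ)/def2-SVP in the gas phase turned out 11.2 kcal/mol too high.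

Now walk along the kinds of energy, one at a time. The first correction brings a barrier that comes to 17.9 kcal/mol above the separated molecules, in electronic energy with zero-point energy at ωB97M-V/def2-TZVP//B3LYP-D3(BJ)/def2-SVP in the gas phase. The enthalpy of activation is the heat content of the saddle point minus that of the separated molecules, with zero-point and thermal energy included. For this quantity the step shows a barrier that comes to 16.9 kcal/mol above the separated molecules, in enthalpy at ωB97M-V/def2-TZVP//B3LYP-D3(BJ)/def2-SVP in the gas phase. Free energy is the next rung, and here the calculation reports a barrier that comes to 31.7 kcal/mol above the separated molecules, in free energy (harmonic, 1 atm) at ωB97M-V/def2-TZVP//B3LYP-D3(BJ)/def2-SVP in the gas phase. The treatment of the low modes then gives a barrier that comes to 32.2 kcal/mol above the separated molecules, in free energy (low modes after Grimme, 1 atm) at ωB97M-V/def2-TZVP//B3LYP-D3(BJ)/def2-SVP in the gas phase. A change of standard state leads to a barrier that comes to 29.8 kcal/mol above the separated molecules, in free energy (harmonic, 1 M) at ωB97M-V/def2-TZVP//B3LYP-D3(BJ)/def2-SVP in the gas phase. The same change, applied to the low-mode treatment, leads to a barrier that comes to 30.3 kcal/mol above the separated molecules, in free energy (low modes after Grimme, 1 M) at ωB97M-V/def2-TZVP//B3LYP-D3(BJ)/def2-SVP in the gas phase.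

Where does the step lead? The path ends at a reaction energy that comes to -32.7 kcal/mol between the minima at the two ends of the path, in electronic energy at ωB97M-V/def2-TZVP//B3LYP-D3(BJ)/def2-SVP in the gas phase. A second method gives a reaction energy that comes to -29.8 kcal/mol between the minima at the two ends of the path, in electronic energy at B3LYP-D3(BJ)/def2-SVP in the gas phase. Another count gives a reaction energy that comes to -35.3 kcal/mol between the separate, relaxed molecules of the two sides, in electronic energy at ωB97M-V/def2-TZVP//B3LYP-D3(BJ)/def2-SVP in the gas phase. The blind forecast of -18.0 kcal/mol for the reaction energy in electronic energy between the separate, relaxed molecules of the two sides at ωB97M-V/def2-TZVP//B3LYP-D3(BJ)/def2-SVP in the gas phase turned out 17.3 kcal/mol too high.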